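Which hydrogen goes where in this reaction, and what does that cost? Here it is, as drawn: `Cc1cccc(Cn2c([C@H](C(C)C)[NH2+:8][C@:2](Oc3ccccc3)(OC(C)(C)C)[O-:10])nc3cc(C(F)(F)F)ccc32)c1.c1cc[nH:7][c:11](=[O:5])c1>>Cc1cccc(Cn2c([C@H](C(C)C)[NH:8][C@:2](Oc3ccccc3)(OC(C)(C)C)[OH:10])nc3cc(C(F)(F)F)ccc32)c1.c1cc[n:7][c:11]([OH:5])c1`. As drawn, the step is a proton relay through 2-pyridone that turns a zwitterionic tetrahedral adduct into the neutral one.

Now read the labels with me. In the substrate, N8 bears H8 and a formal positive charge, O10 bears a formal negative charge, and both atoms are bonded to C2. That same carbon also holds a phenoxy group and a tert-butoxy group. In the pyridone, H7 sits on the ring nitrogen N7, and O5 is bonded to C11. What do you have to change? Two bonds form, O10-H7 and H8-O5, and two break, N8-H8 and N7-H7. So H7 leaves N7 for O10, and H8 leaves N8 for O5.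

What is open? Look at the saddle point. Which oxygen holds its incoming hydrogen closer? In the optimised structure, O10-H7 in the transition state, 1.14 Å, is shorter than H8-O5, 1.41 Å. And which of the two old bonds has stretched further? Here, N7-H7 at the saddle point, 1.36 Å, is longer than N8-H8, 1.13 Å. You need a yardstick for these lengths. The reactants have N8-H8 measuring 1.05 Å at the reactant end and N7-H7 at 1.05 Å in the path's first minimum. The products have O10-H7 of length 0.99 Å at the product end and H8-O5 at 1.00 Å at the path's product end.

Lengths are one measure, and bond orders are another: the Wiberg bond orders were computed with GFN2-xTB. Around H7, the calculation yields O10-H7 with a bond order of 0.52 at the saddle and N7-H7 with a bond order of 0.35. Around H8, you find H8-O5 with a bond order of 0.25 and N8-H8 with a bond order of 0.63. And what about the bonds next to the oxygens? The same structure has C2-O10 with a bond order of 1.12 and O5-C11 with a bond order of 1.37.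

Now for the cost: values are gas-phase electronic energy, measured from the minimum on the reactant side, unless noted; at the reactant end the molecules lie together as a single complex. The source of the structures and energies is the neural network potential OrbMol v2. How high is the climb? The step has a 5.3 kcal/mol barrier. And what is the balance for the products? The step closes with a reaction energy of -2.9 kcal/mol, from start to end of the path, where the products lie together as one complex. The path began from one initial conformer. The potential approximates ωB97M-V with def2-TZVPD. To match DFT on similar steps, the energy of the saddle point was lowered by three tenths of a kcal/mol.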